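What happens when a furan with a phenyl group meets an alkyne with two cyano groups, and how high is the barrier of that step?

Look at the drawing first: `c1ccc(-[c:8]2o[cH:7][cH:2][cH:5]2)cc1.N#C[C:3]#[C:4]C#N>>N#C[C:3]1=[C:4](C#N)[C@H:7]2O[C@:8]1(c1ccccc1)[CH:5]=[CH:2]2`. The furan is a five-membered ring of one oxygen and four carbons, running O, C8, C5, C2, C7 and back to the oxygen. C8 stands next to the oxygen and carries the phenyl group. C7 stands next to the oxygen on the other side and carries a hydrogen, and C5 and C2 carry one hydrogen each. The partner has a carbon-carbon triple bond, C3-C4, with a cyano group on C3 and another on C4.

The step drawn here, read from left to right, is a Diels-Alder reaction with an alkyne as the dienophile.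

The two ends of the four-carbon stretch of the furan, C8 and C7, are the atoms that meet the alkyne: C8-C3 forms, and C7-C4 forms. At the saddle point the reacting atoms make up a ring of six atoms. Within the furan, C8-C5 drops to a single bond, C2-C7 drops to a single bond, and C5-C2 rises to a double bond. C3-C4, a triple bond in the alkyne, is a double bond in the product.

New in the product is a six-membered carbon ring with the oxygen as a bridge between C7 and C8. C8 now has four single-bonded neighbours, the phenyl group among them, and C7 has four as well, a hydrogen among them.

On geometries from B3LYP-D3(BJ)/def2-SVP throughout: electronic energies in the gas phase, with barriers from the separated molecules.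

Between B3LYP-D3(BJ)/def2-SVP and ωB97M-V/def2-TZVP this step's barrier moves by +2.4 kcal/mol: from 11.9 kcal/mol to 14.3 kcal/mol.

Computed alike, 377 steps of its class show a median move of +6.2 kcal/mol; between +4.8 kcal/mol and +8.3 kcal/mol fall eight of ten moves: this step lies under the lower end of that span.

Take the barrier at B3LYP-D3(BJ)/def2-SVP of a next step computed alike and add the median of its class; the barrier at ωB97M-V/def2-TZVP should lie within 2.1 kcal/mol of that: the sum lay that near in eight of ten or more of the steps counted.

For this step the sum of 11.9 kcal/mol and the median is 18.1 kcal/mol; the barrier at ωB97M-V/def2-TZVP is 14.3 kcal/mol, 3.8 kcal/mol away, outside the allowance; without the median the distance is 2.4 kcal/mol; here the barrier at B3LYP-D3(BJ)/def2-SVP taken as it is lies nearer than the sum.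

This step is one of the 377 steps counted.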